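The bonds to be made in `CC(C)(C)[N:6]=[N+:1]=[N-:3].FC(F)(F)C[C:4]#[CH:2]>>CC(C)(C)[n:6]1[n:1][n:3][cH:2][c:4]1CC(F)(F)F` are N6-C4 and N3-C2. No bond is drawn as breaking. N6 is the azide nitrogen that carries the tert-butyl group, and it stays bonded to that group. C4 is the inner alkyne carbon, bearing the methylene group with its trifluoromethyl group, while C2 is the terminal carbon with its hydrogen. Closing both new bonds joins N6, N1, N3, C2 and C4 into a five-membered ring. As drawn, from left to right, this step is a 1,3-dipolar cycloaddition of an azide to an alkyne.

The saddle point of this step and the minima on both sides were optimised at B3LYP-D3(BJ)/def2-SVP, and every other level in this discussion is a single point on those structures. Two questions stay open. How far does the barrier differ from one level to another, and how far does the energy between the two sides differ? Unless something else is named, barriers are counted from the separated molecules and given in electronic energy, in the gas phase, at B3LYP-D3(BJ)/def2-SVP.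

The levels come here in the order of their names: first the one whose name opens as that of the optimisation level does, then the two whose names open differently. From B3LYP-D3(BJ)/def2-SVP to B3LYP/6-31G(d)//B3LYP-D3(BJ)/def2-SVP the barrier, counted from the separated molecules, rises by 5.2 kcal/mol; both barriers are in electronic energy in the gas phase. Turning to the next name, from B3LYP-D3(BJ)/def2-SVP to PBE0-D3(BJ)/def2-SVP//B3LYP-D3(BJ)/def2-SVP the barrier, counted from the separated molecules, moves by 0.2 kcal/mol: the two values count as about the same; both barriers are in electronic energy in the gas phase. For the remaining name, from B3LYP-D3(BJ)/def2-SVP to ωB97X-D/def2-SVP//B3LYP-D3(BJ)/def2-SVP the barrier, counted from the separated molecules, rises by 3.6 kcal/mol; both barriers are in electronic energy in the gas phase.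

What, then, are the barriers themselves? Starting from the optimisation level, the step carries a barrier of 14.7 kcal/mol at B3LYP-D3(BJ)/def2-SVP in the gas phase, in electronic energy, above the separated molecules. In the same order, the next single point yields a barrier of 19.9 kcal/mol at B3LYP/6-31G(d)//B3LYP-D3(BJ)/def2-SVP in the gas phase, in electronic energy, above the separated molecules. The one after it gives a barrier of 14.5 kcal/mol at PBE0-D3(BJ)/def2-SVP//B3LYP-D3(BJ)/def2-SVP in the gas phase, in electronic energy, above the separated molecules. The closing single point returns a barrier of 18.3 kcal/mol at ωB97X-D/def2-SVP//B3LYP-D3(BJ)/def2-SVP in the gas phase, in electronic energy, above the separated molecules.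

The other question concerns the two ends of the step, the separate azide and alkyne on one side and the ring product on the other. For these ends, the optimisation level yields a reaction energy of -72.1 kcal/mol at B3LYP-D3(BJ)/def2-SVP in the gas phase, in electronic energy, between the separate, relaxed molecules of the two sides. The next single point brings a reaction energy of -65.4 kcal/mol at B3LYP/6-31G(d)//B3LYP-D3(BJ)/def2-SVP in the gas phase, in electronic energy, between the separate, relaxed molecules of the two sides. The one after it gives a reaction energy of -81.1 kcal/mol at PBE0-D3(BJ)/def2-SVP//B3LYP-D3(BJ)/def2-SVP in the gas phase, in electronic energy, between the separate, relaxed molecules of the two sides. The closing single point returns a reaction energy of -79.3 kcal/mol at ωB97X-D/def2-SVP//B3LYP-D3(BJ)/def2-SVP in the gas phase, in electronic energy, between the separate, relaxed molecules of the two sides. Outside that comparison, ωB97M-V/def2-TZVP, which benchmarks usually find more accurate, gives this step a barrier of 20.3 kcal/mol and a reaction energy of -71.2 kcal/mol on the same geometries.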